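`C/[N:8]=[N+:6](\C)[N-:3]C(=O)C(F)(F)F.Br[C:9]#[CH:4]>>C[N:8]1[N:6](C)[N:3](C(=O)C(F)(F)F)[C:9](Br)=[CH:4]1`

`C/[N:8]=[N+:6](\C)[N-:3]c1ccc(F)cc1.Br[C:9]#[CH:4]>>C[N:8]1[N:6](C)[N:3](c2ccc(F)cc2)[C:9](Br)=[CH:4]1`

The two reactions shown share their class: either one, taken from left to right as drawn, is a 1,3-dipolar cycloaddition of an azimine to an alkyne.

Both left-hand sides hold the same alkyne: a C4-C9 triple bond, bromine on C9, hydrogen on C4. Beside it stands a chain of three nitrogens. N8 is the neutral end, carries a methyl group and is drawn double to N6. N6 carries the second methyl group and the positive charge. N3 is the other end, with the negative charge. Each right-hand side is one molecule, a five-membered ring of N8, N6, N3, C9 and C4, drawn with no formal charges. Two bonds are new there: N8-C4 forms and N3-C9 forms. N8-N6 drops to a single bond, C4-C9 drops to a double bond, and no pair of atoms bonded on the left is parted on the right.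

The one group that changes sits on N3: the trifluoroacetyl member has the trifluoroacetyl group there, the 4-fluorophenyl member the 4-fluorophenyl group. Note for later: that puts it directly on an atom whose bonds change, on both sides, at the charged chain end on the left and on the ring nitrogen bonded to C9 on the right. In the trifluoroacetyl member N3 holds the carbonyl carbon, and the three fluorines lie further off, on the next carbon. In the 4-fluorophenyl member N3 holds a carbon of the benzene ring, and the fluorine lies further off, on the ring carbon opposite.

A difference of 1.0 kcal/mol or less is too close to call; above that, the lower reaction energy is the more negative or less positive one; the structures of reactants and products were optimised once, at B3LYP-D3(BJ)/def2-SVP, and both levels use them; the reaction energies compared are electronic ones, for the gas phase; for both members the reaction energy is taken between the separate, relaxed molecules of the two sides, right-hand side less left-hand side.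

Taken at B3LYP/def2-SVP, the reaction energy is -57.1 kcal/mol in the trifluoroacetyl member's case and -48.5 kcal/mol in the 4-fluorophenyl member's; the difference comes to 8.6 kcal/mol, and the lower value belongs to the trifluoroacetyl member.

The reaction energies at B3LYP-D3(BJ)/def2-SVP are -65.5 kcal/mol (the trifluoroacetyl member) and -57.5 kcal/mol (the 4-fluorophenyl member); the two differ by 8.0 kcal/mol, with the trifluoroacetyl member the lower.

Subtracting the trifluoroacetyl member's reaction energy from the 4-fluorophenyl member's gives the energy of a formal exchange: the 4-fluorophenyl member's reaction forwards, the trifluoroacetyl member's backwards.

From B3LYP/def2-SVP to B3LYP-D3(BJ)/def2-SVP, -8.4 kcal/mol is the shift of the trifluoroacetyl member's reaction energy and -9.0 kcal/mol that of the 4-fluorophenyl member's; the difference was +8.6 kcal/mol and becomes +8.0 kcal/mol: a change of 0.6 kcal/mol.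

The count for this class covers 570 pairs built from 377 reactions: this change of level shifts a reaction energy by 8.0 kcal/mol and the difference within a pair by 0.4 kcal/mol, median sizes; in eight pairs out of ten the difference changes by at most 0.9 kcal/mol; 460 pairs can be ranked at B3LYP/def2-SVP, and at B3LYP-D3(BJ)/def2-SVP the ranking is unchanged in 424, reversed in none and lost, as too close, in 36; this pair was itself counted.

For a pair of the class that was not counted, take the difference at B3LYP-D3(BJ)/def2-SVP to be its value at B3LYP/def2-SVP: within 0.9 kcal/mol of that value eight times out of ten; in 424 of the 460 ranked pairs the lower member stays the same; the 0.4 kcal/mol of a difference compares with 8.0 kcal/mol for a reaction energy on its own: at least double; agreement between the two settings is counted; the accuracy of either level is a separate matter.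

Carried over unchanged, this pair's difference would be off by 0.6 kcal/mol, within the 0.9 kcal/mol allowed; and the trifluoroacetyl member keeps the lower reaction energy from B3LYP/def2-SVP to B3LYP-D3(BJ)/def2-SVP.

How often such an estimate holds was counted on some computed cases of the class; for further cases it may hold less often.

With the geometries unchanged, a better level, ωB97M-V/def2-TZVP, gives reaction energies of -62.8 kcal/mol for the trifluoroacetyl member and -59.1 kcal/mol for the 4-fluorophenyl member.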